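What happens in this step of a chlorophenyl aldehyde, and how far does its barrier depend on the way it is calculated?

Let us start from the drawing, where the groups on and next to the reacting atoms can be read directly: `C[C:4]([CH3:1])=[C:2](c1cccc(Cl)c1)[CH:5]=[O:9]>>C[C:4](=[CH2:1])/[C:2](c1cccc(Cl)c1)=[CH:5]\[OH:9]`.

As drawn, from left to right, this step is a [1,5] sigmatropic shift of hydrogen from a methyl group, cis to the carbonyl group, to the oxygen of an enone or enal, giving a dienol.

Take the reactant atom by atom. C4 carries two methyl groups, and C1 is the carbon of the one that gives up H1. A double bond joins C4 to C2. C2 bears a meta-chlorophenyl ring and the aldehyde carbon C5, and C5 carries a hydrogen and the carbonyl oxygen O9.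

Now the changes. The H1-C1 bond breaks and the H1-O9 bond forms, with the hydrogen passing from carbon to oxygen. Between those two ends, C1-C4 rises to a double bond, C4-C2 drops to a single bond, C2-C5 rises to a double bond, and C5-O9 drops to a single bond. The product has a methylene end at C1 and a hydroxyl group at C5, and its new C2-C5 double bond is drawn with O9 and C4 on the same side.

On geometries from B3LYP-D3(BJ)/def2-SVP throughout: electronic energies in the gas phase, with barriers from the reactant at its lowest located minimum.

At M06-2X/def2-TZVP this step's barrier is 28.1 kcal/mol, at ωB97M-V/def2-TZVP 28.7 kcal/mol: a move by +0.6 kcal/mol.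

Computed alike, 225 steps of its class show a median move of +0.5 kcal/mol; eight of ten are found in the span from +0.2 kcal/mol to +0.8 kcal/mol: this step lies inside that span.

A next step of this class computed alike: its barrier at M06-2X/def2-TZVP plus the class's median, give or take 0.3 kcal/mol, is what to expect at ωB97M-V/def2-TZVP: it held in eight of ten or more of these steps.

This step's own barriers, 28.1 kcal/mol at M06-2X/def2-TZVP and 28.7 kcal/mol at ωB97M-V/def2-TZVP, differ by 0.6 kcal/mol; the median puts the sum at 28.6 kcal/mol, a distance of 0.1 kcal/mol: within the allowance.

This step is itself among the 225 steps counted.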